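How much does the barrier of this step depend on the kind of calculation, and what do I allow for on the next step of its kind?

Start with what sits on the reacting atoms in `C[n:6]1[n:4][n:2][c:8](-c2ccccc2C2OCCO2)[n:3]1>>C[N-:6][N+:3]#[C:8]c1ccccc1C1OCCO1.[N:4]#[N:2]`: a methyl group on N6, a benzene ring on C8, and no substituent on N2, N3 or N4. The step drawn here, read from left to right, is a loss of dinitrogen from a 2,5-disubstituted tetrazole to a nitrile imine.

The reactant is built from three rings. The tetrazole is a five-membered ring of four nitrogens and one carbon, and its atoms run N6, N4, N2, C8, N3 and back to N6. C8 is the only carbon in that ring, and it lies between N2 and N3. The benzene ring on C8 carries a second substituent on the neighbouring ring carbon, ortho to the tetrazole: a dioxolane, a five-membered ring of three carbons and two oxygens, joined through the carbon that lies between its two oxygens. That carbon also bears one hydrogen. The atoms of the dioxolane and of the benzene ring carry no labels, and both rings are drawn unchanged on the two sides of the arrow.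

Two bonds of the tetrazole break: C8-N2 and N6-N4. N2 and N4 are bonded to each other in the ring, and they leave as the molecule `[N:4]#[N:2]`, drawn with a triple bond between N4 and N2. The other product, `C[N-:6][N+:3]#[C:8]c1ccccc1C1OCCO1`, is an open chain: C8 now bears the aryl ring and a triple bond to N3, N3 carries a formal positive charge, and N6 bears the methyl group and a formal negative charge.

The geometries come from B3LYP-D3(BJ)/def2-SVP; the barriers, electronic energies in the gas phase, count from the reactant at its lowest located minimum. This step's barrier is 42.5 kcal/mol at B3LYP-D3(BJ)/def2-SVP and 38.8 kcal/mol at B3LYP-D3(BJ)/def2-TZVP: it moves by -3.7 kcal/mol. For that change the class's median is -3.5 kcal/mol over 171 steps computed alike; eight of ten lie between -3.8 kcal/mol and -3.1 kcal/mol; this step lies inside that span. The barrier at B3LYP-D3(BJ)/def2-SVP with the class's median added came within 0.4 kcal/mol of the barrier at B3LYP-D3(BJ)/def2-TZVP in eight of ten or more of these steps: allow for as much on a next step of the class. On this step itself 42.5 kcal/mol with the median added gives 39.0 kcal/mol, 0.2 kcal/mol from the 38.8 kcal/mol at B3LYP-D3(BJ)/def2-TZVP: within that allowance; with nothing added the two barriers lie 3.7 kcal/mol apart; this step is itself among the 171 steps counted.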